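`N/[C:4](O)=[C:5](/N)[CH2:6][CH:9]=O`

Four carbon atoms make up the ring in which everything happens: C4, C5, C6 and C9. In the reactant `N/[C:4](O)=[C:5](/N)[CH2:6][CH:9]=O` three of the ring's edges are already bonds. C4 and C5 are joined by the drawn double bond, C5 carries the methylene carbon C6, and C6 carries the aldehyde carbon C9. The fourth edge, between C9 and C4, is open.

The product `N[C:4](O)([CH:9]=O)[C:5](N)=[CH2:6]` shows what becomes of these edges. C4-C9 forms, so that the aldehyde group now stands on the carbon that bears the hydroxyl and one amino group. C6-C9 breaks, and the methylene carbon is left as the end of an alkene. C6-C5 rises to a double bond, and C4-C5 drops to a single bond. The whole change is `N/[C:4](O)=[C:5](/N)[CH2:6][CH:9]=O>>N[C:4](O)([CH:9]=O)[C:5](N)=[CH2:6]`: a formyl group moves from one end of a three-carbon unit to the other, and the double bond moves the opposite way.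

What is open can be put as questions. Does the path run through one stage or through several? Where on it does the transition state lie? At that place, which of the two bonds to C9 has come further? And how high is the climb?

A path needs a language for its bonds and its energies. For the bonds, bond orders are Wiberg bond orders in the IAO basis. For the energies, barriers are counted from the minimum at the reactant end of the path; unless something else is named they are given in electronic energy, in the gas phase, at B3LYP-D3(BJ)/def2-SVP.

The place to look at near the reactant end is C9, which is still held by C6 and faces C4 across the open edge. The calculation gives that at 1% of the stretch of the path in which the bonds change the electronic energy at B3LYP-D3(BJ)/def2-SVP in the gas phase is 15.6 kcal/mol above the minimum at the reactant end of the path, with C4-C9 at 2.58 Å (bond order 0.07), C6-C9 at 1.53 Å (0.95).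

How many stages lie between here and the product? According to the calculation, the path has a single stage.

Where along this stretch is the top? The calculation finds that the transition state lies at 63% of the stretch of the path in which the bonds change. As for its character, judged by how far the bond changes have come, the transition state is central.

At the top C9 is the atom to watch, held between its old partner and its new one. In the calculated structure at 63% of the stretch of the path in which the bonds change the electronic energy at B3LYP-D3(BJ)/def2-SVP in the gas phase is 35.8 kcal/mol above the minimum at the reactant end of the path, with C4-C9 at 1.74 Å (bond order 0.63), C6-C9 at 1.69 Å (0.74). On the question of which bond to C9 has come further, at the transition state, C4-C9 is further along than C6-C9.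

A second way to follow the two bonds is to ask where each one passes the midpoint of its own change. The calculation gives that C4-C9 is half changed at 57% of the stretch of the path in which the bonds change. For the other bond, C6-C9 is half changed at 71% of that stretch.

How high is the climb, then? The calculation gives a barrier of 35.8 kcal/mol in electronic energy above the minimum at the reactant end of the path at B3LYP-D3(BJ)/def2-SVP in the gas phase. With the energy taken again on the same geometries, it gives a barrier of 35.0 kcal/mol in electronic energy above the minimum at the reactant end of the path at ωB97M-V/def2-TZVP//B3LYP-D3(BJ)/def2-SVP in the gas phase.

What remains is the product end, where the thing to look at is the distance that C9 has put between itself and the methylene carbon, and the length of its new link to the carbon with the hydroxyl group. The calculation gives that at 99% of the stretch of the path in which the bonds change the electronic energy at B3LYP-D3(BJ)/def2-SVP in the gas phase is 9.6 kcal/mol above the minimum at the reactant end of the path, with C4-C9 at 1.55 Å (bond order 0.89), C6-C9 at 2.48 Å (0.11).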